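Student: Which bonds have to be made and broken in `N#Cc1cccc(/[N:7]=[CH:3]/[CH:5]=[N+:2]=[N-:8])c1>>N#Cc1cccc(-[n:7]2[cH:3][cH:5][n:2][n:8]2)c1`?

Tutor: The one bond to be made is N7-N8, and it joins the two ends of the chain. The step drawn here, read from left to right, is a ring closure of an alpha-diazoimine to a 1,2,3-triazole. Nothing has to be broken outright: no pair of joined atoms comes apart in this step. Now take the reactant atom by atom. N7 is the imine nitrogen: it carries a benzene ring, with a cyano group meta to it, and it is double-bonded to C3. C3 bears one hydrogen and is singly bonded to C5, which also bears one hydrogen. C5 is the diazo carbon, with N2 next to it carrying the formal positive charge and N8 at the end carrying the formal negative charge. The product is a neutral triazole with five ring atoms, with the aryl group on N7 and with N8 between N7 and N2. In a Kekulé drawing of that product, N7-C3 and C5-N2 drop to single bonds and C3-C5 rises to a double bond.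

Nothing was optimised in a solvent model: the gas-phase geometries are kept, and the energy in such a model is computed on them as they are; a barrier is counted from the minimum at the reactant end of the path; every barrier here is an electronic energy at B3LYP-D3(BJ)/def2-SVP. In the gas phase this step's barrier is 7.8 kcal/mol; in a conductor-like polarizable continuum model of acetonitrile it is 8.7 kcal/mol: the change of medium shifts the barrier by +0.9 kcal/mol. In the class as counted, 39 steps, the barrier shifts by a median of +0.8 kcal/mol, in eight of ten steps by +0.7 kcal/mol to +1.0 kcal/mol; this step is one of the counted; it lies within that span. With a further step of the class in view, the barrier in the gas phase plus 0.8 kcal/mol serves as the estimate of the one in the conductor-like model of acetonitrile; the margin on that is 0.2 kcal/mol, the farthest that the span runs from its median; the margin tells how well the one medium's barrier can stand in for the other's, nothing on the continuum model's accuracy. Carried out on this step, the rule gives 7.8 kcal/mol plus 0.8 kcal/mol, that is 8.6 kcal/mol; in the conductor-like model of acetonitrile the calculation finds 8.7 kcal/mol; the two lie 0.1 kcal/mol apart, inside the margin; with nothing added the gap would be 0.9 kcal/mol.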